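I start at the reactant end of the path, with the reaction as drawn: `CS(=O)(=O)[N:8]=[N+:1]=[N-:3].O=C1OC[CH:5]=[CH:4]1>>CS(=O)(=O)[N:8]1[N:1]=[N:3][C@@H:4]2C(=O)OC[C@H:5]12`. The step drawn here, read from left to right, is a 1,3-dipolar cycloaddition of an azide to an alkene. I read the left side. The azide is a chain of three nitrogens, N8, N1 and N3. N8 carries the sulfonyl group, and that group carries a methyl. N1 bears the positive formal charge and N3 the negative one. The second partner is a five-membered ring with one ring oxygen and a carbonyl carbon bonded to it. C4 and C5 are its two alkene carbons, and each carries one hydrogen. C4 is bonded to the carbonyl carbon. C5 is bonded to the ring methylene.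

Now the right side. N8 is bonded to C5 and N3 to C4. So two bonds form, N8-C5 and N3-C4, and a new ring of five atoms closes: N8, N1, N3, C4 and C5. The sulfonyl group stays on N8. C5-C4 drops to a single bond. N8-N1 drops to a single bond. N1-N3 is drawn as a double bond on both sides. C4 and C5 belong to both rings on the right. Those are the changes as drawn. What I still need is the path itself.

I fix my terms. What follows is electronic energy at B3LYP-D3(BJ)/def2-SVP in the gas phase, with each barrier counted from the complex of the two partners, wherever nothing else is named. By bond order is meant the Wiberg bond order in the IAO basis.

Where does the transition state lie? The transition state lies at 47% of the stretch of the path in which the bonds change. I look at N8-C5 and N3-C4 at that point. 47% of the way along the stretch of the path in which the bonds change, the electronic energy at B3LYP-D3(BJ)/def2-SVP in the gas phase lies 26.3 kcal/mol above the complex of the two partners; N8-C5 measures 2.08 Å (bond order 0.37), N3-C4 measures 2.12 Å (0.37). Which of the two has come further there? At the transition state, N8-C5 and N3-C4 are about equally far along. How far have they come as a pair? The two forming bonds have made 38% of their change in bond order at the transition state, on average: by that measure (under 40% early, over 60% late) it is early; where it lies on the way, in per cent of the stretch, is another measure.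

How high is the barrier? The climb comes out as a 26.3 kcal/mol barrier above the complex of the two partners, in electronic energy at B3LYP-D3(BJ)/def2-SVP in the gas phase. Beside it stands a 30.1 kcal/mol barrier above the complex of the two partners, in electronic energy at ωB97M-V/def2-TZVP//B3LYP-D3(BJ)/def2-SVP in the gas phase.

Do the two new bonds change one after the other, or side by side? Along the path N3-C4 and N8-C5 change together.

I go on along the path and read N8-C5 and N3-C4 once more. 97% of the way along the stretch of the path in which the bonds change, the electronic energy at B3LYP-D3(BJ)/def2-SVP in the gas phase lies 1.1 kcal/mol below the complex of the two partners; N8-C5 measures 1.57 Å (bond order 0.89), N3-C4 measures 1.57 Å (0.92). The path goes on beyond the point at 97% of that stretch: the energy there is still 8.7 kcal/mol above the minimum at the product end of the path. The calculation gives a reaction energy of -9.8 kcal/mol between the minima at the two ends of the path, in electronic energy at B3LYP-D3(BJ)/def2-SVP in the gas phase.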